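`O=[N+]([O-])c1ccc([C:5]#[N+:1][O-:4])cc1.[CH:3]#[CH:2]`

Two bonds to make, C5-C3 and O4-C2, and none to break: `O=[N+]([O-])c1ccc([C:5]#[N+:1][O-:4])cc1.[CH:3]#[CH:2]>>O=[N+]([O-])c1ccc(-[c:5]2[n:1][o:4][cH:2][cH:3]2)cc1`. I commit to that list and read the drawing atom by atom. The step drawn here, read from left to right, is a 1,3-dipolar cycloaddition of a nitrile oxide to an alkyne.

On the left, C5 carries a benzene ring. A nitro group stands across that ring from C5. The nitro group stays as drawn on both sides. C5 is joined to N1 by a triple bond. N1 carries the formal plus charge. O4 is bonded to N1 and carries the formal minus charge. The partner is an alkyne. C3 and C2 are joined by a triple bond, and each carries one hydrogen.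

Now the right side. The product holds a five-membered ring. I walk round it: C5, N1, O4, C2, C3, and back to C5. So C5 bonds to C3, and O4 bonds to C2. That closes the ring. N1 keeps both its neighbours, C5 and O4. C3 and C2 stay joined, now as ring neighbours, each with its hydrogen. Every atom of both partners ends up in the product. The two triple bonds of the left side are gone from the drawing.

I have the atoms. Now the path. I still owe myself answers on the place, the height and the bond orders. My terms: what follows is electronic energy at B3LYP-D3(BJ)/def2-SVP in the gas phase, with each barrier counted from the complex of the two partners, wherever nothing else is named. Bond orders are Wiberg bond orders in the IAO basis. At the transition state the reacting atoms form a ring of five atoms: C5, N1, O4, C2 and C3.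

Where does the transition state lie? The transition state is reached at 23% of the stretch of the path in which the bonds change. I look at C5-C3 and O4-C2 there. 23% into the stretch of the path in which the bonds change, the electronic energy at B3LYP-D3(BJ)/def2-SVP in the gas phase stands at 15.5 kcal/mol above the complex of the two partners; C5-C3 is 2.23 Å long (bond order 0.27), O4-C2 is 2.36 Å long (0.20).

How high is the barrier? I get a barrier that comes to 15.5 kcal/mol above the complex of the two partners, in electronic energy at B3LYP-D3(BJ)/def2-SVP in the gas phase. Beside it stands a barrier that comes to 18.2 kcal/mol above the complex of the two partners, in electronic energy at ωB97M-V/def2-TZVP//B3LYP-D3(BJ)/def2-SVP in the gas phase.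

How far have the two forming bonds come at the transition state? At the transition state the two forming bonds stand, on average, at 19% of their change in bond order; under 40% counts as early and over 60% as late, so it is early; the per cent of the stretch measures something else, the place on the way. Along the path the bonds change in one stage.

I stay on the path and check C5-C3 and O4-C2 once again. 73% into the stretch of the path in which the bonds change, the electronic energy at B3LYP-D3(BJ)/def2-SVP in the gas phase stands at 31.4 kcal/mol below the complex of the two partners; C5-C3 is 1.61 Å long (bond order 1.01), O4-C2 is 1.83 Å long (0.79). The point at 73% of that stretch is not the path's end: its energy stands 46.6 kcal/mol above the minimum at the product end of the path. The calculation gives a reaction energy that comes to -78.0 kcal/mol between the minima at the two ends of the path, in electronic energy at B3LYP-D3(BJ)/def2-SVP in the gas phase.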